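`C/[CH:1]=[CH:7]/[CH2:8][CH2:6]/[CH:3]=[CH:2]/C(N)=O>>C[C@@H:1]([CH:7]=[CH2:8])[C@@H:2](C(N)=O)[CH:3]=[CH2:6]`

`C/[CH:1]=[CH:7]/[CH2:8][CH2:6]/[CH:3]=[CH:2]/c1ccccn1>>C[C@@H:1]([CH:7]=[CH2:8])[C@@H:2](c1ccccn1)[CH:3]=[CH2:6]`

Each of the two reactions drawn here, read from left to right, is a Cope rearrangement.

Same in the carbamoyl member and the 2-pyridyl member: an open-chain diene whose six reacting carbons run C1, C7, C8, C6, C3, C2 in that order. The double bonds C1-C7 and C3-C2 are both drawn trans, the two methylene carbons C8 and C6 stand between them, and C1 carries a methyl group. C1-C2 forms, joining the two outer alkene carbons, and C8-C6 breaks. C1-C7 and C3-C2 drop to single bonds; C7-C8 and C6-C3 rise to double bonds.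

The one change is the group on C2. The carbamoyl member has a carbonyl carbon bearing an amino group there. The 2-pyridyl member has a six-membered ring of five carbons and one nitrogen, joined to C2 through the ring carbon next to the nitrogen. C2 gains a bond in the reaction, so the varied group stands directly on a reacting atom.

Each product is a branched diene. C1 carries the methyl group and a vinyl group made of C7 and C8; C2 carries the varied group and a vinyl group made of C3 and C6. Both C1 and C2 are stereocentres as drawn.

Which barrier is the lower is said only for gaps over 1.0 kcal/mol; the barriers are told in electronic energy, in the gas phase; the geometries come from B3LYP-D3(BJ)/def2-SVP for both levels; either member's barrier starts from the reactant at its lowest located minimum.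

At B3LYP/def2-SVP, the carbamoyl member has a barrier of 37.8 kcal/mol and the 2-pyridyl member one of 39.5 kcal/mol: the two lie 1.7 kcal/mol apart, and the carbamoyl member has the lower barrier.

The carbamoyl member's barrier stands at 32.1 kcal/mol and the 2-pyridyl member's at 33.1 kcal/mol at B3LYP-D3(BJ)/def2-SVP, a gap of 1.0 kcal/mol: too close to call.

Between B3LYP/def2-SVP and B3LYP-D3(BJ)/def2-SVP the two barriers move by -5.7 kcal/mol (the carbamoyl member) and -6.4 kcal/mol (the 2-pyridyl member); with its sign, as the 2-pyridyl member's barrier less the carbamoyl member's, the gap reads +1.7 kcal/mol and then +1.0 kcal/mol: a move of 0.7 kcal/mol.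

Over 249 counted pairs, made of 192 reactions of this class, 2.7 kcal/mol is the median size of a barrier's move and 0.5 kcal/mol that of a gap's; eight of ten gaps move by 0.9 kcal/mol or less; among the 152 pairs with a called gap at B3LYP/def2-SVP the order is the same at B3LYP-D3(BJ)/def2-SVP for 130, the other way round for 1 and too close to call for 21; the count holds this pair too.

For a further pair of this class, what the gap is at B3LYP/def2-SVP serves as the estimate at B3LYP-D3(BJ)/def2-SVP, and 0.9 kcal/mol is what eight of ten keep within; the barriers themselves move at least twice as far: 2.7 kcal/mol in the median against 0.5 kcal/mol; how true either level is lies outside these numbers.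

With 0.7 kcal/mol, the move of this pair's gap lies within the 0.9 kcal/mol that eight of ten keep; the carbamoyl member has the lower barrier at B3LYP/def2-SVP; at B3LYP-D3(BJ)/def2-SVP the two are too close to call.

How often such an estimate holds was counted on some computed cases of the class; for further cases it may hold less often.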